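`C[c:1]1[n:7][n:9][n:6](-c2cccc(OC(F)(F)F)c2)[n:5]1`

One group separates the two structures: the aryl ring on N6 carries a trifluoromethoxy group in `C[c:1]1[n:7][n:9][n:6](-c2cccc(OC(F)(F)F)c2)[n:5]1` and a 2-chlorophenyl group in `C[c:1]1[n:7][n:9][n:6](-c2cccc(-c3ccccc3Cl)c2)[n:5]1`, each at the ring carbon meta to the carbon bonded to N6. The five-membered ring of one carbon and four nitrogens is common to both, as is its methyl group.

What has to happen in that ring? Both members must break C1-N7 and N6-N9 in the same step, and N7 and N9 leave as a molecule of nitrogen. What remains is an open chain, `C[C:1]#[N+:5][N-:6]c1cccc(OC(F)(F)F)c1` in the trifluoromethoxy member and `C[C:1]#[N+:5][N-:6]c1cccc(-c2ccccc2Cl)c1` in the 2-chlorophenyl member, drawn with a triple bond between C1 and N5, a positive formal charge on N5 and a negative one on N6.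

Where, then, does the change sit? N6 is a reacting atom, the aryl carbon bonded to it stands next to one, and the varied group hangs two ring positions away from that carbon. It touches no atom that gains or loses a bond, and no neighbour of one. Does a group placed there reach the barrier? In which direction, and by how much?

A barrier needs its reference stated: unless something else is named, an energy here is an electronic energy at ωB97M-V/def2-TZVP on geometries from B3LYP-D3(BJ)/def2-SVP in the gas phase, and a barrier is counted from the minimum at the reactant end of the path. For this pair, going from the trifluoromethoxy member to the 2-chlorophenyl member raises the barrier in electronic energy above the minimum at the reactant end of the path at ωB97M-V/def2-TZVP//B3LYP-D3(BJ)/def2-SVP in the gas phase by 1.1 kcal/mol, from 45.5 kcal/mol to 46.6 kcal/mol.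

The next thing to know is what happens at each transition state. The group stands on the ring attached to N6. The next bond to ask about is N6-N9, and then C1-N7, the other bond to the leaving nitrogen. Progress needs a definition too: bond orders are Wiberg bond orders in the IAO basis, at B3LYP-D3(BJ)/def2-SVP. How long is N6-N9 in each member at the transition state, and what share of its change in bond order has it made? The same questions go to C1-N7. The two members are about the same in the C1-N7 distance, the N6-N9 distance, the share of its change in bond order that C1-N7 has made and the share of its change in bond order that N6-N9 has made, all at the transition state.

And where on the path does each saddle point stand? In the calculation, the transition state is late in both members.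

Where does each step end? Both reach the open chain and a molecule of nitrogen. Set side by side, the reaction energy in electronic energy between the minima at the two ends of the path at ωB97M-V/def2-TZVP//B3LYP-D3(BJ)/def2-SVP in the gas phase for the trifluoromethoxy member, 18.3 kcal/mol, is lower than that for the 2-chlorophenyl member, 19.8 kcal/mol.

One check remains on the barriers themselves. The trifluoromethoxy member has a barrier for the trifluoromethoxy member of 38.1 kcal/mol in electronic energy above the minimum at the reactant end of the path at B3LYP-D3(BJ)/def2-SVP in the gas phase. The 2-chlorophenyl member comes to a barrier for the 2-chlorophenyl member of 39.0 kcal/mol in electronic energy above the minimum at the reactant end of the path at B3LYP-D3(BJ)/def2-SVP in the gas phase.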